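Start with the drawing: `C/[N:2]=[N+:4](\C)[N-:3]C(=O)C(F)F.CS[C:1]#[CH:5]>>CS[C:1]1=[CH:5][N:3](C(=O)C(F)F)[N:4](C)[N:2]1C`. On the left, N2 carries a methyl group and is double-bonded to N4, which carries a second methyl group and the formal positive charge. N3 is joined to N4, carries the formal negative charge and bears the difluoroacetyl group. In the alkyne, C1 bears the methylthio group and C5 is the bare end with its one hydrogen. N2-C1 and N3-C5 are the new bonds. The product is a five-membered ring of three nitrogens in a row and two carbons.

The step drawn here, read from left to right, is a 1,3-dipolar cycloaddition of an azimine to an alkyne.

One would expect the methylthio group to push electron density onto C5 and make it the nucleophilic end of the alkyne. The forecaster reasoned that the difluoroacetyl group pulls density from N3 and makes it the better acceptor of the two dipole ends, though this ranking is probably mistaken and the better acceptor is more likely N2. Going by its own ranking, it expected the pairing of N3 with C5 to ease the transition state. The forecaster argued that the acyl group also spreads the negative charge and settles the reactant. The alkyne would have to bend and give up part of its triple bond as well. The forecaster judged that these costs would offset part of the gain from the pairing.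

For the whole step, two new single bonds should replace two pi bonds, and the forecaster expected a strong pull downhill. It reasoned that the new ring would get no special extra stability. Three adjacent nitrogens would also repel each other through their lone pairs.

Now the calculation. For the numbers that follow, barriers are counted from the separated molecules; unless something else is named they are given in electronic energy, in the gas phase, at ωB97M-V/def2-TZVP//B3LYP-D3(BJ)/def2-SVP. For this step the calculation gives a 13.1 kcal/mol barrier in electronic energy above the separated molecules at ωB97M-V/def2-TZVP//B3LYP-D3(BJ)/def2-SVP in the gas phase. On the height of this climb, the blind forecast of 17.0 kcal/mol for the barrier in electronic energy above the separated molecules at ωB97M-V/def2-TZVP//B3LYP-D3(BJ)/def2-SVP in the gas phase was 3.9 kcal/mol too high.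

Vibrations come in next. Counting zero-point energy, the step has a 14.0 kcal/mol barrier in electronic energy with zero-point energy above the separated molecules at ωB97M-V/def2-TZVP//B3LYP-D3(BJ)/def2-SVP in the gas phase. With enthalpy it shows a 13.6 kcal/mol barrier in enthalpy above the separated molecules at ωB97M-V/def2-TZVP//B3LYP-D3(BJ)/def2-SVP in the gas phase. Free energy comes next, and the harmonic treatment gives a 27.3 kcal/mol barrier in free energy (harmonic, 1 atm) above the separated molecules at ωB97M-V/def2-TZVP//B3LYP-D3(BJ)/def2-SVP in the gas phase. Going from electronic energy to free energy (harmonic, 1 atm) at B3LYP-D3(BJ)/def2-SVP in the gas phase raises the barrier, counted from the separated molecules, by 14.2 kcal/mol.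

The Grimme treatment of low modes gives each vibration an entropy between that of a harmonic oscillator and that of a free rotor, closer to the rotor the softer the vibration, while zero-point energy and enthalpy stay harmonic. Handled that way, the step has a 27.9 kcal/mol barrier in free energy (low modes after Grimme, 1 atm) above the separated molecules at ωB97M-V/def2-TZVP//B3LYP-D3(BJ)/def2-SVP in the gas phase. The standard state is the remaining choice. Harmonic vibrations there give a 25.4 kcal/mol barrier in free energy (harmonic, 1 M) above the separated molecules at ωB97M-V/def2-TZVP//B3LYP-D3(BJ)/def2-SVP in the gas phase, and the Grimme treatment gives a 26.0 kcal/mol barrier in free energy (low modes after Grimme, 1 M) above the separated molecules at ωB97M-V/def2-TZVP//B3LYP-D3(BJ)/def2-SVP in the gas phase.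

Now for where the step leads. The step shows a reaction energy in electronic energy between the minima at the two ends of the path at B3LYP-D3(BJ)/def2-SVP in the gas phase that comes to -49.4 kcal/mol. It also shows a reaction energy in electronic energy between the minima at the two ends of the path at ωB97M-V/def2-TZVP//B3LYP-D3(BJ)/def2-SVP in the gas phase that comes to -49.2 kcal/mol. It has a reaction energy in electronic energy between the separate, relaxed molecules of the two sides at ωB97M-V/def2-TZVP//B3LYP-D3(BJ)/def2-SVP in the gas phase that comes to -64.5 kcal/mol. The blind forecast of -38.0 kcal/mol for the reaction energy in electronic energy between the separate, relaxed molecules of the two sides at ωB97M-V/def2-TZVP//B3LYP-D3(BJ)/def2-SVP in the gas phase was 26.5 kcal/mol too high.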